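`C[C:9]1=[N+:3]([O-:2])CCC1.CC[C:5]#[C:1]C>>CC[C:5]1=[C:1](C)[C@@:9]2(C)CCC[N:3]2[O:2]1`

`C[C:9]1=[N+:3]([O-:2])CCC1.CO[C:5]#[C:1]C>>CO[C:5]1=[C:1](C)[C@:9]2(C)CCC[N:3]2[O:2]1`

Read from left to right, both reactions drawn here are of one class: each is a 1,3-dipolar cycloaddition of a nitrone to an alkyne.

Same in both the ethyl member and the methoxy member: the nitrone. It is a five-membered ring of N3, C9 and three methylene carbons. C9 carries a methyl group and is double-bonded to N3. N3 carries the formal positive charge, and O2, bonded to N3, carries the formal negative one. The partner in each member is an alkyne with its triple bond between C1 and C5, and C1 carries a methyl group. The bond changes are shared too: C9-C1 forms, O2-C5 forms, and no bond breaks as drawn. C9-N3 drops to a single bond, and C1-C5 is a double bond in the product. The one change is the group on C5: an ethyl group in the ethyl member, bound through its methylene carbon, and a methoxy group in the methoxy member, bound through its oxygen. The group sits on C5, an atom that takes on a new bond. Each product is a bicycle: the original ring and a new five-membered ring of O2, N3, C9, C1 and C5 share the C9-N3 bond. C9 keeps its methyl group and has four single bonds.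

The numbers compared are electronic energies at B3LYP-D3(BJ)/def2-SVP; both members' barriers are counted from the separated molecules; at 1.0 kcal/mol or less a gap counts as too close to call; the energies in both media rest on the geometries optimised in the gas phase.

In the gas phase the calculation gives 11.8 kcal/mol for the ethyl member and 8.5 kcal/mol for the methoxy member; the methoxy member's is the lower by 3.3 kcal/mol.

The ethyl member's barrier stands at 16.1 kcal/mol and the methoxy member's at 12.9 kcal/mol in a conductor-like polarizable continuum model of acetonitrile; the methoxy member's is the lower by 3.2 kcal/mol.

Set against the gas phase, the conductor-like model of acetonitrile moves the ethyl member's barrier by +4.3 kcal/mol and the methoxy member's by +4.4 kcal/mol; taken as the methoxy member's barrier less the ethyl member's, the gap is -3.3 kcal/mol in the gas phase and -3.2 kcal/mol in the conductor-like model of acetonitrile, a move of 0.1 kcal/mol.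

For the 266 pairs counted in this class, which 274 reactions make up, the sizes of the moves have these medians: 4.0 kcal/mol for a barrier, 0.4 kcal/mol for a gap; for eight of ten gaps the move is 0.8 kcal/mol or less; among the 183 pairs with a called gap in the gas phase the order is the same in the conductor-like model of acetonitrile for 162, the other way round for 1 and too close to call for 20; the count holds this pair too.

With a further pair of the class in view, the gap in the conductor-like model of acetonitrile is usually found within 0.8 kcal/mol of the gap in the gas phase; against a gap's 0.4 kcal/mol, a barrier's own median move is 4.0 kcal/mol: twice as much or more; these numbers leave aside how near the continuum model comes to the truth.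

Here the gap moves by 0.1 kcal/mol and so lies within the 0.8 kcal/mol that eight of ten keep; and the order stands: the lower barrier is the methoxy member's in the gas phase and in the conductor-like model of acetonitrile.

How often such an estimate holds was counted on some computed cases of the class; for further cases it may hold less often.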